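The 4-pyridyl member: `C[C:5]1=[CH:8][C@@H:2](c2ccncc2)[O:6]1>>C[C:5](/[CH:8]=[CH:2]/c1ccncc1)=[O:6]`. The phenoxy member: `C[C:5]1=[CH:8][C@H:2](Oc2ccccc2)[O:6]1>>C[C:5](/[CH:8]=[CH:2]/Oc1ccccc1)=[O:6]`.

Read from left to right, both reactions drawn here are of one class: each is a four-electron ring opening of a 2H-oxete.

Both starting molecules share one core: a four-membered ring of C2, O6, C5 and C8, with a double bond between C5 and C8. C5 carries a methyl group, C8 carries a hydrogen, and C2 carries a hydrogen and the one group that differs. The drawn change is also shared. O6-C2 breaks and the ring opens. No bond forms between atoms that were unconnected in the ring. O6-C5 rises to a double bond, C8-C2 rises to a double bond, and C5-C8 drops to a single bond.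

The changed group stands directly on C2, a reacting atom and one end of the bond that breaks. In the 4-pyridyl member it is a pyridine ring, joined to C2 through the ring carbon opposite its nitrogen. In the phenoxy member it is an oxygen that links C2 to a phenyl ring. Each product is an open-chain methyl ketone with its carbonyl at C5 and O6, and the C8-C2 double bond is drawn trans. The 4-pyridyl member's product has the pyridine ring on C2, and the phenoxy member's product has the phenoxy group there.

Each structure is the one optimised at B3LYP-D3(BJ)/def2-SVP, whatever the level of its energy; electronic energy and the gas phase hold for every barrier here; a barrier means, for both members, the height above the reactant at its lowest located minimum; at 1.0 kcal/mol or less a gap counts as too close to call.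

At M06-2X/def2-TZVP the barrier is 26.3 kcal/mol for the 4-pyridyl member and 18.5 kcal/mol for the phenoxy member; the phenoxy member's is the lower by 7.8 kcal/mol.

For the 4-pyridyl member the barrier at ωB97M-V/def2-TZVP is 23.8 kcal/mol, for the phenoxy member it is 16.1 kcal/mol: the phenoxy member has the lower one, by 7.7 kcal/mol.

The change from M06-2X/def2-TZVP to ωB97M-V/def2-TZVP moves the 4-pyridyl member's barrier by -2.5 kcal/mol and the phenoxy member's by -2.4 kcal/mol: the gap (the phenoxy member's barrier less the 4-pyridyl member's) goes from -7.8 kcal/mol to -7.7 kcal/mol and so moves by 0.1 kcal/mol.

Over 368 counted pairs, made of 264 reactions of this class, a barrier's move has a median size of 2.6 kcal/mol, a gap's move one of 0.2 kcal/mol, and eight of ten gaps move by no more than 0.4 kcal/mol; counted over the 296 pairs whose gap is called at M06-2X/def2-TZVP: the same order at ωB97M-V/def2-TZVP in 288, the other order in none, too close to call in 8; this pair is one of those counted.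

With a further pair of the class in view, the gap at ωB97M-V/def2-TZVP is estimated as the gap at M06-2X/def2-TZVP, plus or minus 0.4 kcal/mol in eight cases of ten; against a gap's 0.2 kcal/mol, a barrier's own median move is 2.6 kcal/mol: twice as much or more; these numbers are on the change of level alone, not on how true either level is.

Here the gap moves by 0.1 kcal/mol and so lies within the 0.4 kcal/mol that eight of ten keep; the phenoxy member has the lower barrier at M06-2X/def2-TZVP and at ωB97M-V/def2-TZVP alike: the order holds.

How often such an estimate holds was counted on some computed cases of the class; for further cases it may hold less often.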